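`COC[C@@H:8]1[CH:7]=[CH:3][CH2:9][S:1]1(=O)=O>>COC/[CH:8]=[CH:7]/[CH:3]=[CH2:9].O=[S:1]=O`

`CC(C)(C)[C@@H:8]1[CH:7]=[CH:3][CH2:9][S:1]1(=O)=O>>CC(C)(C)/[CH:8]=[CH:7]/[CH:3]=[CH2:9].O=[S:1]=O`

Read from left to right, both reactions drawn here are of one class: each is a cheletropic loss of sulfur dioxide from a 3-sulfolene to a diene.

The same five-membered ring stands at the start of the methoxymethyl member and of the tert-butyl member: sulfur S1, then C8, C7, C3 and C9, closing back on S1. S1 carries two oxygen atoms, each drawn with a double bond, and the ring's one carbon-carbon double bond joins C7 and C3. C9 is a methylene carbon. C8 carries one hydrogen and one substituent, with its configuration drawn. In both reactions the bonds C8-S1 and C9-S1 break, so the ring opens on either side of sulfur, and S1 departs with its two oxygens. C8-C7 rises to a double bond, C3-C9 rises to a double bond, and C7-C3 drops to a single bond. The one change from member to member is the group on C8: a methoxymethyl group in the one, a tert-butyl group in the other. This group sits directly on a reacting atom, the carbon that gives up its bond to S1. It stays on C8 in the product. The products of each reaction are sulfur dioxide and an open-chain diene, with the carbons in the order C8, C7, C3, C9 and a methylene end at C9.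

Each structure is the one optimised in the gas phase, with the solvent model added by a single-point calculation; a gap is called only where it is larger than 1.0 kcal/mol; a barrier means, for both members, the height above the reactant at its lowest located minimum; all barriers here are electronic energies from one level, B3LYP-D3(BJ)/def2-SVP.

In the gas phase one finds a barrier of 21.1 kcal/mol for the methoxymethyl member and of 18.3 kcal/mol for the tert-butyl member: the tert-butyl member has the lower barrier, by 2.8 kcal/mol.

The barriers in a conductor-like polarizable continuum model of toluene are 21.3 kcal/mol for the methoxymethyl member and 18.8 kcal/mol for the tert-butyl member; the tert-butyl member's is the lower by 2.5 kcal/mol.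

Set against the gas phase, the conductor-like model of toluene moves the methoxymethyl member's barrier by +0.2 kcal/mol and the tert-butyl member's by +0.5 kcal/mol; the gap, the tert-butyl member's barrier less the methoxymethyl member's, goes from -2.8 kcal/mol to -2.5 kcal/mol: a move of 0.3 kcal/mol.

Over 397 counted pairs, made of 293 reactions of this class, the same change of medium moves a barrier by 0.6 kcal/mol in the median and a pair's gap by 0.4 kcal/mol, sizes without sign; eight of ten gaps move by 0.8 kcal/mol or less; 225 of the pairs have a gap that is called in the gas phase: in the conductor-like model of toluene the order is kept in 197 of these, turned round in none and too close to call in 28; the count takes in this pair too.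

With a further pair of the class in view, the gap in the conductor-like model of toluene is estimated as the gap in the gas phase, plus or minus 0.8 kcal/mol in eight cases of ten; a barrier by itself moves by 0.6 kcal/mol in the median, more than a gap (0.4 kcal/mol) but less than twice as far; how true the continuum model is lies outside these numbers.

With 0.3 kcal/mol, the move of this pair's gap lies within the allowance of 0.8 kcal/mol; the pair's order holds: the tert-butyl member has the lower barrier in the gas phase and in the conductor-like model of toluene.

How often such an estimate holds was counted on some computed cases of the class; for further cases it may hold less often.

B3LYP-D3(BJ)/def2-SVP puts the gas-phase barriers too low: on the same geometries ωB97M-V/def2-TZVP gives 33.9 kcal/mol for the methoxymethyl member and 31.0 kcal/mol for the tert-butyl member.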